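What changes, atom by atom, in this step?

Read the groups on the reacting atoms in the drawing: `Clc1ccccc1[C:1]1=[C:9](Cl)[C:3](=[O:4])[C:6](=[O:2])[O:5]1>>[O+:2]#[C-:6].Clc1ccccc1[C:1](=[O:5])[C:9](Cl)=[C:3]=[O:4]`. The step drawn here, read from left to right, is a loss of carbon monoxide from a furan-2,3-dione to an alpha-oxoketene.

The reactant ring has five atoms: C1, C9, C3, C6 and O5. C1 carries a phenyl ring with a chlorine on the carbon next to its point of attachment, and it is bonded to the ring oxygen O5. C9 is the double-bond partner of C1 and carries a chlorine atom. C3 is a ketone carbon bearing O4, with C9 and C6 as its neighbours. C6 is the carbonyl carbon of the ester group, bearing O2 and standing between C3 and O5.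

Two bonds break: O5-C6 and C6-C3. These are the two ring bonds of C6. That carbon leaves with O2 as carbon monoxide, `[C-:6]#[O+:2]`, drawn with a triple bond, the negative formal charge on C6 and the positive formal charge on O2.

The other product, `[O:4]=[C:3]=[C:9](Cl)[C:1](=[O:5])c1ccccc1Cl`, is an open chain. O5-C1 rises to a double bond, and C1 is then a ketone carbon bearing the chlorinated phenyl ring. C9-C1 drops to a single bond. C3-C9 rises to a double bond. In the product C3 is the ketene carbon, with double bonds to C9 and O4, and C9 stands between C3 and the ketone carbon C1, with its chlorine as the third group.

Barriers are told in electronic energy, at B3LYP-D3(BJ)/def2-SVP; the geometries are those optimised in the gas phase, and a solvent model enters by single-point energies on them; barriers are heights above the reactant at its lowest located minimum. From the gas phase to a conductor-like polarizable continuum model of toluene this step's barrier goes from 31.3 kcal/mol to 32.7 kcal/mol, and the shift is +1.4 kcal/mol. Across the 368 steps counted in this class, this change of medium moves the barrier by +1.7 kcal/mol in the median; +0.9 kcal/mol to +2.0 kcal/mol covers eight of ten steps; this step belongs to those counted and lies within that span. Where a further step of this class comes in, its barrier in the gas phase plus 1.7 kcal/mol stands for the one in the conductor-like model of toluene, in most cases within 0.8 kcal/mol (so far does the span reach from its median); what the margin covers is the shift's spread among the counted steps, not a model's error. For the step at hand, 31.3 kcal/mol plus 1.7 kcal/mol gives 33.0 kcal/mol; the barrier computed in the conductor-like model of toluene is 32.7 kcal/mol; the gap, 0.3 kcal/mol, lies inside the margin; the barrier in the gas phase, left as it is, lies 1.4 kcal/mol from the value computed in the conductor-like model of toluene.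

How often such an estimate holds was counted on some computed cases of the class; for further cases it may hold less often.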